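`C[C:6](=[CH2:2])[N-:9][N+:7]#[C:3]c1ccccc1Cl`

At the reactant end of the path the molecule is an open chain of five atoms in a row: C2, C6, N9, N7, C3. C2 is a methylene end, double-bonded to C6, and C6 also carries a methyl group. N9 bears the formal negative charge and N7 the formal positive charge. N7 is triple-bonded to C3, and C3 carries the ortho-chlorophenyl group. C2 and C3 stand at the two ends of the chain, and nothing joins them yet. The step as drawn is `C[C:6](=[CH2:2])[N-:9][N+:7]#[C:3]c1ccccc1Cl>>C[C:6]1=[N:9][N:7]=[C:3](c2ccccc2Cl)[CH2:2]1`.

The step drawn here, read from left to right, is a 1,5-electrocyclisation of an N-vinyl nitrile imine.

The product on the right holds a five-membered ring and carries no formal charges. Going round that ring one meets C2, C3, N7, N9 and C6, with the methyl group still on C6 and the aryl group still on C3. One bond forms, C3-C2, and it closes the ring. C6-C2 drops to a single bond, and N9-C6 rises to a double bond. C3-N7 is drawn triple on the left and double on the right. N9-N7 is drawn single on both sides.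

Now to the path itself. By bond order is meant the Wiberg bond order in the IAO basis. Barriers are counted from the minimum at the reactant end of the path; unless something else is named they are given in electronic energy, in the gas phase, at B3LYP-D3(BJ)/def2-SVP. The path runs in one stage.

Along it, the atoms to look at are C3 and C2, the two ends of the chain. 25% into the stretch of the path in which the bonds change, the electronic energy at B3LYP-D3(BJ)/def2-SVP in the gas phase stands at 18.8 kcal/mol above the minimum at the reactant end of the path; C3-C2 is 2.48 Å long (bond order 0.25).

Where does the transition state lie? The transition state is reached at 32% of the stretch of the path in which the bonds change.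

How far has the bond change come at that point? Judged by how far the bond change has come at the transition state, 27% (under 40% early, over 60% late), the transition state is early; the per cent of the stretch says where it lies on the way, which is another measure.

How high does the saddle point stand? The calculation has a barrier of 19.2 kcal/mol in electronic energy above the minimum at the reactant end of the path at B3LYP-D3(BJ)/def2-SVP in the gas phase, and beside it stands a barrier of 15.2 kcal/mol in electronic energy above the minimum at the reactant end of the path at ωB97M-V/def2-TZVP//B3LYP-D3(BJ)/def2-SVP in the gas phase.

By which point of the stretch is the new bond between C3 and C2 at the middle of its change? C3-C2 has made half of its change by 49% of the stretch of the path in which the bonds change.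

On the other side of the saddle point the atoms to look at are once more C3 and C2. 77% into the stretch of the path in which the bonds change, the electronic energy at B3LYP-D3(BJ)/def2-SVP in the gas phase stands at 5.2 kcal/mol below the minimum at the reactant end of the path; C3-C2 is 1.89 Å long (bond order 0.84). From the point at 77% of that stretch the energy has 33.6 kcal/mol yet to fall to the minimum at the product end of the path. The step has a reaction energy of -38.8 kcal/mol in electronic energy between the minima at the two ends of the path at B3LYP-D3(BJ)/def2-SVP in the gas phase. B3LYP-D3(BJ)/def2-SVP puts this step's reaction energy too high: on the same geometries ωB97M-V/def2-TZVP gives -50.0 kcal/mol.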